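Follow the step `Clc1ccccc1[C:1]#[N+:3][N-:4][C:10]1=[C:7]([CH3:5])CCC1>>Clc1ccccc1/[CH:1]=[N:3]/[N:4]=[C:10]1/CCC[C:7]1=[CH2:5]` along its path from the reactant end to the product end, and state where the transition state lies and how high the barrier is.

H5-C5 has to break and H5-C1 has to form. H5 sits on C5, the methyl carbon attached to C7, and C1 is the nitrile carbon that carries the chlorophenyl group. Reading along the chain from C5 through C7, C10, N4 and N3 to C1, the drawing rearranges the bonds in between as well. C5-C7 rises to a double bond, C7-C10 drops to a single bond and C10-N4 rises to a double bond. N3-C1 is drawn triple in the reactant and double in the product. The nitrogen-nitrogen bond is drawn single on both sides. In the reactant N3 carries a formal positive charge and N4 a formal negative one, and the product carries no formal charges. C5 is a methyl carbon on the left of the arrow and a methylene end on the right. The carbocycle is a five-membered ring on both sides of the arrow.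

As drawn, from left to right, this step is a [1,6] shift of hydrogen from a methyl group, cis to the dipole on the far carbon of the vinyl group, to the nitrile carbon of an N-vinyl nitrile imine, giving an azine. This shift is one of two rival steps of this nitrile imine, and this calculation does not show it to beat the other, ring closure to a 4H-pyrazole.

Three things are open: where the transition state lies, how high it stands, and how far the bond changes have come there. For the energies in this answer, unless the sentence names something else, read every energy as electronic energy at B3LYP-D3(BJ)/def2-SVP in the gas phase and every barrier as measured from the minimum at the reactant end of the path. For the bonds, the bond orders are of Wiberg's kind, in the IAO basis and the charges are IAO charges.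

The atoms to watch along the path are H5, C5 and C1. 2% into the stretch of the path in which the bonds change, the electronic energy at B3LYP-D3(BJ)/def2-SVP in the gas phase stands at 12.4 kcal/mol above the minimum at the reactant end of the path; H5-C1 is 2.01 Å long (bond order 0.05), H5-C5 is 1.11 Å long (0.89).

Where does the transition state lie? The transition state lies at 53% of the stretch of the path in which the bonds change.

How high is the barrier? The calculation gives a 23.7 kcal/mol barrier at B3LYP-D3(BJ)/def2-SVP in the gas phase, in electronic energy, above the minimum at the reactant end of the path. Right beside it stands a 24.0 kcal/mol barrier at ωB97M-V/def2-TZVP//B3LYP-D3(BJ)/def2-SVP in the gas phase, in electronic energy, above the minimum at the reactant end of the path.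

How far have the bond changes come at the transition state? Judged by how far the bond changes have come at the transition state, 47% on average (under 40% early, over 60% late), the transition state is central; the per cent of the stretch says where it lies on the way, which is another measure. The path runs in one stage.

On the product side of the saddle point, the two bonds to read again are H5-C1 and H5-C5. 96% into the stretch of the path in which the bonds change, the electronic energy at B3LYP-D3(BJ)/def2-SVP in the gas phase stands at 8.6 kcal/mol above the minimum at the reactant end of the path; H5-C1 is 1.09 Å long (bond order 0.86), H5-C5 is 1.98 Å long (0.04).

In the calculation, from the point at 96% of that stretch the energy has 31.5 kcal/mol yet to fall to the minimum at the product end of the path. The step as a whole has a reaction energy of -22.9 kcal/mol at B3LYP-D3(BJ)/def2-SVP in the gas phase, in electronic energy, between the minima at the two ends of the path. With the geometries unchanged, a better level, ωB97M-V/def2-TZVP, gives this step a reaction energy of -30.5 kcal/mol.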